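`C[N:6]1[CH2:3][C@@H:8](C(F)(F)F)[C:1]1=O>>C[N:6]=[C:1]=O.FC(F)(F)[CH:8]=[CH2:3]`

`CC(C)(C)[C@@H:8]1[CH2:3][N:6](C)[C:1]1=O>>C[N:6]=[C:1]=O.CC(C)(C)[CH:8]=[CH2:3]`

Each of the two reactions drawn here, read from left to right, is a [2+2] cycloreversion of a beta-lactam to an alkene and an isocyanate.

The single change between the two structures is the group on C8: a trifluoromethyl group in the trifluoromethyl member, a tert-butyl group in the tert-butyl member. Each reactant is a beta-lactam, a four-membered ring built from one nitrogen and three carbons. The nitrogen carries a methyl group, and a carbonyl carbon stands next to it in the ring. Labelled, the ring runs N6, C3, C8, C1 and back to N6: C3 is a methylene carbon, C8 bears one hydrogen and the varied group, and C1 is the carbonyl carbon. In both members C8-C1 breaks and C3-N6 breaks, and the ring opens into two molecules; no new bond joins atoms that were apart. C8-C3 rises to a double bond, and N6-C1 rises to a double bond. The varied group is bonded directly to C8, a reacting atom and one end of the breaking C8-C1 bond. The products are methyl isocyanate, the same in both members, with N6 and C1 in its cumulated chain, and an alkene with C3 as its methylene end and the varied group on C8.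

The two barriers have the same kind of zero: the reactant at its lowest located minimum; all barriers here are electronic energies from one level, B3LYP-D3(BJ)/def2-SVP; gaps of 1.0 kcal/mol or less are left uncalled; the energies in both media rest on the geometries optimised in the gas phase. The trifluoromethyl member's barrier stands at 58.9 kcal/mol and the tert-butyl member's at 59.6 kcal/mol in the gas phase; at 0.7 kcal/mol apart the two are too close to call. The barriers in a conductor-like polarizable continuum model of acetonitrile are 60.8 kcal/mol for the trifluoromethyl member and 59.1 kcal/mol for the tert-butyl member; the tert-butyl member's is the lower by 1.7 kcal/mol. Set against the gas phase, the conductor-like model of acetonitrile moves the trifluoromethyl member's barrier by +1.9 kcal/mol and the tert-butyl member's by -0.5 kcal/mol; the gap, the tert-butyl member's barrier less the trifluoromethyl member's, goes from +0.7 kcal/mol to -1.7 kcal/mol: a move of 2.4 kcal/mol. For the 41 pairs counted in this class, which 32 reactions make up, the sizes of the moves have these medians: 0.7 kcal/mol for a barrier, 0.9 kcal/mol for a gap; for eight of ten gaps the move is 1.3 kcal/mol or less; 12 of the pairs have a gap that is called in the gas phase: in the conductor-like model of acetonitrile the order is kept in 12 of these, turned round in none and too close to call in none; this pair is among those counted. Where a further pair of the class comes in, carry the gap over from the gas phase to the conductor-like model of acetonitrile unchanged and allow 1.3 kcal/mol, which covers eight cases of ten; a barrier by itself moves by 0.7 kcal/mol in the median, no further than a gap (0.9 kcal/mol); how true the continuum model is lies outside these numbers. The gap of this pair moves by 2.4 kcal/mol, which lies beyond the 1.3 kcal/mol that covers eight cases of ten; in the gas phase the two are too close to call; in the conductor-like model of acetonitrile the tert-butyl member has the lower barrier.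

How often such an estimate holds was counted on some computed cases of the class; for further cases it may hold less often.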